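Start with what sits on the reacting atoms. In `C[N-:1][N+:4]#[C:9]C(F)(F)F`, N1 carries a methyl group and the formal negative charge; its neighbour N4 carries the formal positive charge and is triply bonded to C9, and C9 holds a trifluoromethyl group. In `CC(=O)OC[C:8]#[C:2]C`, the triple bond runs between C8 and C2: C2 carries a methyl group, and C8 carries a methylene group that leads through oxygen to an acetyl group, which puts an acetate ester one carbon away from the reacting atom. The product is `CC(=O)OC[c:8]1[n:1](C)[n:4][c:9](C(F)(F)F)[c:2]1C`. The step drawn here, read from left to right, is a 1,3-dipolar cycloaddition of a nitrile imine to an alkyne.

Worth noting: the alkyne has two different ends, and the nitrile imine has two different ends as well, N1 and C9. The drawing pairs them one way: C9 meets C2 and N1 meets C8. Two bonds form, C9-C2 and N1-C8, and in the product they close a five-membered ring that runs N1, N4, C9, C2, C8. C9-N4 and C2-C8 are drawn triple on the left and are ring bonds on the right. The formal charges on N1 and N4 are gone on the right. In the product, C2 stands between the carbon bearing the trifluoromethyl group and the carbon bearing the ester arm, and N4 is the one ring atom with no substituent.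

Nothing was optimised in a solvent model: the gas-phase geometries are kept, and the energy in such a model is computed on them as they are; the barriers told here are electronic energies, all at B3LYP-D3(BJ)/def2-SVP; as its zero a barrier has the separated molecules. The barrier of this step is 2.0 kcal/mol in the gas phase, 4.3 kcal/mol in a conductor-like polarizable continuum model of toluene: the change of medium shifts the barrier by +2.3 kcal/mol. Taking the 341 counted steps of the class together, the barrier shifts by a median of +1.2 kcal/mol, in eight of ten steps by +0.8 kcal/mol to +1.7 kcal/mol; this step belongs to those counted and lies above that span. Should a further step of the class come up, add 1.2 kcal/mol to the value in the gas phase, and the result estimates that step's barrier in the conductor-like model of toluene; the margin on that is 0.5 kcal/mol (so far does the span reach from its median); what the margin covers is the shift's spread among the counted steps, not a model's error. With this step's own numbers the rule reads 2.0 kcal/mol plus 1.2 kcal/mol, or 3.2 kcal/mol; the calculation in the conductor-like model of toluene gives 4.3 kcal/mol; the two lie 1.1 kcal/mol apart, outside the margin; with nothing added the gap would be 2.3 kcal/mol.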